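`CC(C)(N)[N:4]=[C:7]=O.C=[CH2:6]`

Which bonds are to be made and broken, among C6, C7, N4 and H6, in `CC(C)(N)[N:4]=[C:7]=O.C=[CH2:6]>>C=[CH:6][C:7](=O)[NH:4]C(C)(C)N`? A carbon-carbon bond forms, a hydrogen-nitrogen bond forms, a carbon-hydrogen bond breaks and a carbon-nitrogen double bond becomes a single bond: this step and the other members of its class, steps that start from two molecules, taken from a public data set and computed anew, share this pattern of bonds. The sorting looks at the changing bonds and at which of them share an atom, at nothing beyond in the molecules; the members hold up to 10 non-hydrogen atoms.

What are the two molecules? `CC(C)(N)[N:4]=[C:7]=O` is an isocyanate: N4 carries a double bond to C7, and C7 carries a double bond to oxygen. The other neighbour of N4 is a saturated carbon with two methyl groups and an amino group. `C=[CH2:6]` is ethene: C6 bears H6, a second hydrogen and the double bond to the other carbon.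

Which atoms meet? C6 of the ethene meets C7, the central carbon of the isocyanate, and C7-C6 forms. H6 moves from C6 to N4: C6-H6 breaks and N4-H6 forms. N4-C7 drops to a single bond. At the saddle point, C6, C7, N4 and H6 form a ring of four atoms.

What is new in the product? `C=[CH:6][C:7](=O)[NH:4]C(C)(C)N` is an amide. C7 now bears the vinyl group, whose carbon C6 keeps one hydrogen, and N4 now bears the former H6.

Electronic energies in the gas phase, barriers from the separated molecules; both levels on geometries from B3LYP-D3(BJ)/def2-SVP. From M06-2X/def2-TZVP to ωB97M-V/def2-TZVP this step's barrier goes from 63.1 kcal/mol to 61.8 kcal/mol: by -1.3 kcal/mol. Of its class 76 steps are computed alike: for them that move has a median of -0.9 kcal/mol, and eight of ten lie between -1.6 kcal/mol and +0.5 kcal/mol: this step lies inside that span. The class moves by -0.9 kcal/mol in the median, by less than its allowance; on a single step the median may help or not; what carries over to a next step computed alike is the barrier at M06-2X/def2-TZVP plus the class's median, with an allowance of 1.4 kcal/mol, as an estimate of the barrier at ωB97M-V/def2-TZVP: of the steps counted, eight of ten or more bear that out. If nothing is added, this step's barrier at M06-2X/def2-TZVP is 1.3 kcal/mol off the one at ωB97M-V/def2-TZVP; adding the median gives 62.2 kcal/mol and leaves 0.4 kcal/mol: within the allowance. The 76 steps counted include this step.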